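How close can someone come to the barrier and the bond lengths of this step from the structures alone?

Let us begin with what the forecaster could see, and what not. The forecaster could see the structures and the two bonds that change; it could see no number of the calculation. The drawing is this: `c1c(ccc(Cl)c1)CN1CCC(CC1)N1[C@@H](CC)CN(CC1)c1[c:5]([Cl:3])nc(c(N)n1)C(NC)=O.C1CC[NH:6]C1>>C1CC(CCN1Cc1ccc(Cl)cc1)N1[C@@H](CC)CN(c2[c:5]([NH+:6]3CCCC3)nc(C(=O)NC)c(N)n2)CC1.[Cl-:3]`. In kind, the step is an attack of a neutral amine on a heteroaryl carbon that carries chlorine. In the substrate, C5 is the ring carbon bearing Cl3; in the pyrrolidine, N6 is the ring nitrogen, bearing one hydrogen. C5-N6 forms and C5-Cl3 breaks. In the products N6 bears a positive charge and Cl3 is chloride.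

The forecaster reasoned that nothing in the gas phase would stabilise the charge that develops as two neutral partners separate into opposite charges. It expected help from only two places: the ring nitrogens taking up negative charge, and the hydrogen on N6 leaning toward the departing chloride to keep it near. The forecaster reasoned that the ring nitrogens and the carboxamide group would activate the ring, while the amino group and the piperazine nitrogen would push electron density into it. It expected a fairly late transition state, with the carbon-nitrogen bond largely formed and the carbon-chlorine bond clearly stretched. The forecaster reasoned that charge separation would pay off only once chloride was partly expelled. From these reasons the forecaster guessed a barrier and a length for each changing bond.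

Now to the calculation. The neural network potential OrbMol v2 supplied structures and energies. Gas-phase electronic energy is meant, measured from the complex of both partners.

How high is the climb? The computation yields a 34.5 kcal/mol barrier. On that height, the blind forecast of 36.0 kcal/mol for the barrier lay 1.5 kcal/mol too high. The step as a whole comes with a reaction energy of -11.6 kcal/mol, between the two end minima, the products staying together as an ion pair. Only one starting conformer and arrangement of the partners was followed.

Next we look at the two bonds themselves. GFN2-xTB gave the Wiberg bond orders and the charges. The saddle point shows a C5-N6 bond order of 0.47 at the transition state and a C5-Cl3 bond order of 0.64.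

Take the bond that forms. The optimised structures show C5-N6 of length 1.47 Å at the path's product end and a C5-N6 distance of 1.83 Å at the transition state. For this distance, the guess of 1.72 Å for C5-N6 came out 0.11 Å too short.

Now the bond that breaks. The geometries give C5-Cl3 of length 1.74 Å at the path's start and a C5-Cl3 distance of 2.01 Å in the transition state. The forecast of 2.30 Å for C5-Cl3 proved 0.29 Å too long. The potential imitates ωB97M-V with def2-TZVPD. To match DFT on steps of this kind, the energy of the saddle point was lowered by three tenths of a kcal/mol.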